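`C[C:4]([C:3](=O)[C:1](C)(CN)[CH3:8])=[CH2:6]`

The bonds that change lie in a ring of six reacting atoms at the saddle point: C6, C4, C3, C1, C8 and the hydrogen H8 that passes between the two ends. The reactant `C[C:4]([C:3](=O)[C:1](C)(CN)[CH3:8])=[CH2:6]` is a ketone whose carbonyl carbon C3 carries an isopropenyl unit (C4 with its methylene end C6) on one side and the quaternary carbon C1 on the other. C1 bears an aminomethyl group and two methyl groups, and the methyl carbon C8 holds H8. Read from the drawn structures, the step is a fragmentation. C6-H8 forms, C8-H8 breaks and C3-C1 breaks. C1-C8 rises to a double bond, C4-C3 rises to a double bond, and C4-C6 drops to a single bond. The products are the ketene `CC(C)=C=O` and the allylic amine `C=C(C)CN`.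

One molecule becomes two, and a carbon-carbon bond is given up in the same step as a hydrogen transfer. How high is the barrier for this, and what does the fragmentation cost overall? How far does either number depend on the level at which it is evaluated? On conventions, what follows is electronic energy at B3LYP-D3(BJ)/def2-SVP in the gas phase wherever nothing else is named, with each barrier counted from the minimum at the reactant end of the path. For the saddle point as optimised, the calculation gives a barrier in electronic energy above the minimum at the reactant end of the path at B3LYP-D3(BJ)/def2-SVP in the gas phase that comes to 58.1 kcal/mol. The two fragments lie at a reaction energy in electronic energy between the minima at the two ends of the path at B3LYP-D3(BJ)/def2-SVP in the gas phase that comes to 20.7 kcal/mol.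

The nearest variant leaves out the dispersion correction, and the result is a barrier in electronic energy above the minimum at the reactant end of the path at B3LYP/def2-SVP//B3LYP-D3(BJ)/def2-SVP in the gas phase that comes to 58.6 kcal/mol. Put as a difference, at B3LYP-D3(BJ)/def2-SVP, in electronic energy, the D3(BJ) dispersion term moves the barrier, counted from the minimum at the reactant end of the path, by 0.5 kcal/mol, which counts as about the same. The accompanying value for the fragmentation is a reaction energy in electronic energy between the minima at the two ends of the path at B3LYP/def2-SVP//B3LYP-D3(BJ)/def2-SVP in the gas phase that comes to 18.2 kcal/mol.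

Two further single-point levels remain. One yields a barrier in electronic energy above the minimum at the reactant end of the path at M06-2X/def2-TZVP//B3LYP-D3(BJ)/def2-SVP in the gas phase that comes to 65.0 kcal/mol, alongside a reaction energy in electronic energy between the minima at the two ends of the path at M06-2X/def2-TZVP//B3LYP-D3(BJ)/def2-SVP in the gas phase that comes to 20.6 kcal/mol. Against the geometry's own level, in electronic energy in the gas phase, the change from B3LYP-D3(BJ)/def2-SVP to M06-2X/def2-TZVP//B3LYP-D3(BJ)/def2-SVP raises the barrier, counted from the minimum at the reactant end of the path, by 6.9 kcal/mol. The other returns a barrier in electronic energy above the minimum at the reactant end of the path at ωB97M-V/def2-TZVP//B3LYP-D3(BJ)/def2-SVP in the gas phase that comes to 66.5 kcal/mol, with a reaction energy in electronic energy between the minima at the two ends of the path at ωB97M-V/def2-TZVP//B3LYP-D3(BJ)/def2-SVP in the gas phase that comes to 21.7 kcal/mol. For this level, in electronic energy in the gas phase, the change from B3LYP-D3(BJ)/def2-SVP to ωB97M-V/def2-TZVP//B3LYP-D3(BJ)/def2-SVP raises the barrier, counted from the minimum at the reactant end of the path, by 8.5 kcal/mol.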